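The question is which bonds change in the step `C[C:7](=[O:4])[O:3][CH2:6][CH:8]1CCCC1>>C[C:7]([OH:4])=[O:3].C1CC[C:8](=[CH2:6])C1`, and what barrier the calculation gives for it. The carbon C7 carries a methyl group and two oxygens, O4 by a double bond and O3 by a single bond; O3 links this acetyl unit to the methylene carbon C6, and C6 stands next to C8, a ring carbon that bears H8. The step drawn here, read from left to right, is an ester pyrolysis (syn elimination of an acid from a carboxylic or carbonic ester).

The reactant `C[C:7](=[O:4])[O:3][CH2:6][CH:8]1CCCC1` is the acetate ester of cyclopentylmethanol, and its carbocycle has five carbons. C8 has three carbon neighbours, C6 and two ring methylene carbons, and H8 is the one hydrogen on C8. C6 bears two hydrogens besides its bonds to O3 and C8, and both remain on it in the product. The methyl group on C7 also remains in place. Six bonds change in this step, all among the atoms H8, C8, C6, O3, C7 and O4. The H8-O4 bond forms. The H8-C8 and C6-O3 bonds break. C8-C6 rises to a double bond, O3-C7 rises to a double bond, and C7-O4 drops to a single bond. At the saddle point the reacting atoms form a ring of six atoms, running from H8 through O4, C7, O3, C6 and C8 back to H8. Two molecules result: acetic acid `C[C:7](=[O:3])[OH:4]`, with a new hydroxyl group at O4, and methylenecyclopentane `C=C1CCCC1`, with a new double bond from the ring to a methylene end.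

The geometries come from B3LYP-D3(BJ)/def2-SVP; the barriers, electronic energies in the gas phase, count from the reactant at its lowest located minimum. From M06-2X/def2-TZVP to ωB97M-V/def2-TZVP this step's barrier goes from 55.6 kcal/mol to 53.0 kcal/mol: by -2.6 kcal/mol. Over 48 steps of the class, computed alike, that change has a median of -2.4 kcal/mol; its middle eight tenths run from -2.8 kcal/mol to -1.7 kcal/mol: this step lies inside that span. Add the class's median to a barrier at M06-2X/def2-TZVP: in eight of ten or more of these steps the sum lay within 0.7 kcal/mol of the barrier at ωB97M-V/def2-TZVP; on a next step of the class allow for as much. This step's own sum, 53.2 kcal/mol, misses its barrier at ωB97M-V/def2-TZVP by 0.2 kcal/mol: within the allowance.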